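The bonds to be made in `C[C:1]#[N+:2][CH2-:9].C[C@@H](Br)[CH:8]=[O:5]>>C[C@@H](Br)[C@H:8]1[C:1](C)=[N:2][CH2:9][O:5]1` are C1-C8 and C9-O5.

As drawn, from left to right, this step is a 1,3-dipolar cycloaddition of a nitrile ylide to a carbonyl group.

What are the two molecules on the left? One is the nitrile ylide, a chain of C1, N2 and C9. C1 carries a methyl group and is triple-bonded to N2, which bears a formal positive charge, and C9 is a methylene end with a formal negative charge. The other is an aldehyde: C8 is double-bonded to O5 and carries a hydrogen and a carbon that holds bromine.

Which bonds are gone on the right? No link between two atoms is lost outright. C8-O5 drops to a single bond, and the carbon-nitrogen triple bond of the ylide is a double bond in the product.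

What stands on the right? It is one molecule, a five-membered ring that holds O5 and N2 and has no formal charges. C8 is drawn there as a stereocentre with a defined configuration.

Both reaction energies are taken between the separate, relaxed molecules of the two sides, the reactant side's energy being taken off the product side's; everything here is at B3LYP-D3(BJ)/def2-SVP in the gas phase, the geometries and harmonic frequencies too; throughout this class two molecules become one; each species counts as an ideal gas at 1 atm, 298.15 K.

This step has an electronic reaction energy of -59.2 kcal/mol; in free energy it stands at -39.4 kcal/mol: a correction of +19.8 kcal/mol.

The entropy term alone comes to +15.5 kcal/mol: the product is one molecule where two moved and turned freely, and that motion is now vibration; the remaining +4.3 kcal/mol of the correction comes from zero-point energy and thermal enthalpy.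

Over all 22,021 computed steps in which two molecules become one, whatever their class, none larger than 28 non-hydrogen atoms, the corrections centre on a median of +18.1 kcal/mol, with four in five between +16.1 kcal/mol and +19.7 kcal/mol; without a class to go by, the estimate is the electronic reaction energy plus 18.1 kcal/mol, give or take 2.0 kcal/mol. That count is mostly of cycloadditions, though, and a whole class of any kind can lie outside its margin, often at about 15 kcal/mol.

Among 51 counted steps of this class the median correction is +19.9 kcal/mol; +18.4 kcal/mol to +20.6 kcal/mol holds four in five; this step's own correction lies inside that range.

For a further step of the class: add 19.9 kcal/mol to its electronic reaction energy to obtain the one in free energy; margin 1.5 kcal/mol (how far that range reaches from its median); it is the correction's spread that the margin measures: how accurate the reaction energy is at this level is another matter.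

For this step the coarser estimate is -41.1 kcal/mol, the computed value -39.4 kcal/mol: 1.7 kcal/mol away, inside the coarser rule's margin of 2.0 kcal/mol.

With the class's median instead, -59.2 kcal/mol plus 19.9 kcal/mol makes -39.3 kcal/mol, 0.1 kcal/mol away from the computed -39.4 kcal/mol, inside the class's margin of 1.5 kcal/mol; here the class's rule comes nearer.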